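`[CH2:5]=[N+:4]=[N-:1].CC(C)[C:6](C)=[CH2:7]>>CC(C)[C@@:6]1(C)[N:1]=[N:4][CH2:5][CH2:7]1`

`[CH2:5]=[N+:4]=[N-:1].C[C:6]([N+](=O)[O-])=[CH2:7]>>C[C@@:6]1([N+](=O)[O-])[N:1]=[N:4][CH2:5][CH2:7]1`

Taken from left to right as drawn, the one reaction is a 1,3-dipolar cycloaddition of a diazo compound to an alkene and so is the other.

The single change between the two structures is the group on C6: an isopropyl group in the isopropyl member, a nitro group in the nitro member. On the left-hand side of each reaction stand two separate molecules: the diazo compound, with the chain C5, N4, N1, and an alkene whose double bond joins C6 to the methylene end C7. C6 also bears a methyl group. On the right-hand side stands one molecule, with a five-membered ring of C6, N1, N4, C5 and C7. The right-hand side of both members has two new bonds, C5-C7 and N1-C6. C5-N4 drops to a single bond, and C7-C6 drops to a single bond. The formal charges on N4 and N1 are gone. The changed group sits directly on C6, an atom whose bonds change: on an alkene carbon at the left, on a ring carbon bonded to N1 at the right.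

The same structures, those optimised at B3LYP-D3(BJ)/def2-SVP, are used at both levels; right-hand side less left-hand side, taken between the separate, relaxed molecules of the two sides: that is either member's reaction energy; only the level changes; the reaction energies stay electronic and in the gas phase; reaction energies are ranked with their signs, the more negative being the lower, and not ranked at 1.0 kcal/mol or less apart.

For the reaction energy at B3LYP-D3(BJ)/def2-SVP the calculation returns -35.0 kcal/mol for the isopropyl member and -33.6 kcal/mol for the nitro member, so that the isopropyl member lies 1.4 kcal/mol lower.

The isopropyl member has a reaction energy of -40.5 kcal/mol at ωB97M-V/def2-TZVP, the nitro member one of -39.2 kcal/mol: the isopropyl member is lower in reaction energy by 1.3 kcal/mol.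

Subtracting the isopropyl member's reaction energy from the nitro member's gives the energy of a formal exchange: the nitro member's reaction forwards, the isopropyl member's backwards.

The step from B3LYP-D3(BJ)/def2-SVP to ωB97M-V/def2-TZVP changes the reaction energy of the isopropyl member by -5.5 kcal/mol and that of the nitro member by -5.6 kcal/mol; that takes the difference from +1.4 kcal/mol to +1.3 kcal/mol: a change of 0.1 kcal/mol.

The count for this class covers 132 pairs built from 150 reactions: this change of level shifts a reaction energy by 5.8 kcal/mol and the difference within a pair by 0.5 kcal/mol, median sizes; in eight pairs out of ten the difference changes by at most 1.3 kcal/mol; of 92 pairs with a lower member at B3LYP-D3(BJ)/def2-SVP, that member is still the lower at ωB97M-V/def2-TZVP in 77, the other one in none, and the call is too close in 15; this pair is part of that count.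

On a further pair from this class, take the difference at ωB97M-V/def2-TZVP to be its value at B3LYP-D3(BJ)/def2-SVP: within 1.3 kcal/mol of that value eight times out of ten; the lower member stays the lower in 77 of 92 pairs that can be ranked; one reaction energy alone shifts by 5.8 kcal/mol in the median, at least double the 0.5 kcal/mol of a difference; what is measured is the change of level, not the error of either level.

In this pair the difference changes by 0.1 kcal/mol, within the rule's 1.3 kcal/mol; and the isopropyl member keeps the lower reaction energy from B3LYP-D3(BJ)/def2-SVP to ωB97M-V/def2-TZVP.

How often such an estimate holds was counted on some computed cases of the class; for further cases it may hold less often.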